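What does the step `C[C:10]#[N+:3][N-:7][C:9](C)=[C:1](C)[CH3:8]>>C/[CH:10]=[N:3]/[N:7]=[C:9](/C)[C:1](C)=[CH2:8]` make and break, and how high is its computed barrier? The bond to be made is H8-C10 and the bond to be broken is H8-C8. The step drawn here, read from left to right, is a [1,6] shift of hydrogen from a methyl group, cis to the dipole on the far carbon of the vinyl group, to the nitrile carbon of an N-vinyl nitrile imine, giving an azine. This shift is one of two rival steps of this nitrile imine, and this calculation does not show it to beat the other, ring closure to a 4H-pyrazole. In the reactant, C10 carries a methyl group and is drawn with a triple bond to N3, which bears the formal positive charge. N7 bears the formal negative charge and links N3 to C9. C9 carries a methyl group and a double bond to C1, and C1 carries a methyl group and C8. In the product, C10 holds the former H8 and its methyl group, and N3-C10 is drawn as a double bond. C9-N7 rises to a double bond, C1-C9 drops to a single bond, and C8-C1 rises to a double bond, with C8 as a methylene end. The azine is drawn with no formal charges. The zero of every barrier is the reactant at its lowest located minimum; barriers are told in electronic energy, at B3LYP-D3(BJ)/def2-SVP; the geometries are those optimised in the gas phase, and a solvent model enters by single-point energies on them. For this step a barrier of 23.7 kcal/mol in the gas phase stands beside one of 23.1 kcal/mol in a conductor-like polarizable continuum model of acetonitrile; that makes a shift of -0.6 kcal/mol. Among the steps counted for the class, 99 in all, the median of the shifts is -0.7 kcal/mol, and -1.1 kcal/mol to -0.3 kcal/mol is the span of eight in ten; this step is one of the counted; it lies within that span. Should a further step of the class come up, take 0.7 kcal/mol off its barrier in the gas phase to estimate the one in the conductor-like model of acetonitrile, plus or minus 0.4 kcal/mol, the span's greatest distance from the median; the margin speaks of the shift alone and leaves open whether the continuum model is right; at 0.4 kcal/mol the margin is over half of the median's 0.7 kcal/mol: the rule says which way the barrier shifts rather than how far. For the step at hand, 23.7 kcal/mol less 0.7 kcal/mol gives 23.0 kcal/mol; the calculation in the conductor-like model of acetonitrile gives 23.1 kcal/mol; the gap, 0.1 kcal/mol, lies inside the margin; without the 0.7 kcal/mol of the rule the gap is 0.6 kcal/mol.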